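The bonds to be made and broken here are named by the atom labels of the reaction as drawn: `[CH:7]#[N+:5][S-:6].CS(=O)(=O)[C:1]#[N:8]>>CS(=O)(=O)[c:1]1[s:6][n:5][cH:7][n:8]1`. The step drawn here, read from left to right, is a 1,3-dipolar cycloaddition of a nitrile sulfide to a nitrile. Two bonds are new on the product side, C7-N8 and S6-C1, and no atom pair is parted. The nitrile sulfide is a chain of three atoms: C7 carries one hydrogen and a triple bond to N5, and N5 is bonded to S6, with a formal positive charge on N5 and a formal negative charge on S6. The nitrile partner has a triple bond between C1 and N8 and a methylsulfonyl group attached to C1 through its sulfur. The product is a neutral five-membered ring of C1, S6, N5, C7 and N8, with a hydrogen on C7 and the methylsulfonyl group on C1. C7-N5 and N8-C1, triple on the left, are ring bonds on the right. The geometries come from B3LYP-D3(BJ)/def2-SVP and stay the same at both levels; electronic energies in the gas phase are used throughout; reaction energies are differences between the separate, relaxed molecules of the two sides. From B3LYP/def2-SVP to B3LYP-D3(BJ)/def2-SVP this step's reaction energy goes from -58.1 kcal/mol to -64.4 kcal/mol: a shift of -6.3 kcal/mol. In this class, with 61 steps counted, the shift has its median at -7.0 kcal/mol; -7.8 kcal/mol to -5.9 kcal/mol holds eight of ten; this step is among those counted and lies inside that span. Given a further step of the class, take 7.0 kcal/mol off the value at B3LYP/def2-SVP, and the result estimates its reaction energy at B3LYP-D3(BJ)/def2-SVP, give or take 1.1 kcal/mol, as far as that span reaches from the median; what the margin covers is the shift's spread among the counted steps, not the error of either level. Worked on this step, -58.1 kcal/mol less 7.0 kcal/mol makes -65.1 kcal/mol; the value computed at B3LYP-D3(BJ)/def2-SVP is -64.4 kcal/mol; 0.7 kcal/mol apart, inside the margin.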